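`C[C:4]1(C)[C:3](=O)[CH:8]=[C:2]1N`

At the saddle point the reacting atoms C2, C3, C4 and C8 form a ring of four atoms, and the reaction they belong to is `C[C:4]1(C)[C:3](=O)[CH:8]=[C:2]1N>>C[C:4](C)=[C:2](N)[CH:8]=[C:3]=O`. A carbon-carbon bond breaks, two carbon-carbon single bonds become double bonds and a carbon-carbon double bond becomes a single bond: this pattern the step shares with the other members of its class, steps that start from one molecule, all from a public data set, all recomputed at one level. The class takes in which changing bonds share an atom and leaves out all else in a structure; in size the members go up to 10 non-hydrogen atoms. The reactant, `C[C:4]1(C)[C:3](=O)[CH:8]=[C:2]1N`, is a cyclobutenone, a ring of four carbons drawn in the order C4, C3, C8, C2. C4 is a quaternary carbon: it carries two methyl groups and is bonded to C3 and to C2. C3 is the carbonyl carbon, with its oxygen outside the ring. C8 bears one hydrogen. C2 carries an amino group. C4-C3 breaks, and the ring opens. C4-C2, a single bond as drawn in the reactant, rises to a double bond. C2-C8, the double bond of the ring, drops to a single bond. C3-C8, a single bond as drawn in the reactant, rises to a double bond. The product, `C[C:4](C)=[C:2](N)[CH:8]=[C:3]=O`, is an open chain with a ketene at one end, where C3 bears double bonds to its oxygen and to C8, and at the other end an alkene between C4, with its two methyl groups, and C2, with its amino group. The two barriers are taken from the minimum at the reactant end of the path; one level serves throughout, B3LYP-D3(BJ)/def2-SVP in the gas phase, for geometries and harmonic frequencies too; in this class one molecule passes through the saddle point. Zero-point energy is what a molecule's vibrations keep at absolute zero; a barrier takes in its change from starting point to saddle point. This step's barrier is 26.8 kcal/mol in electronic energy and 25.3 kcal/mol with zero-point energy: a correction of -1.5 kcal/mol. 35 steps counted for the class: a median correction of -1.6 kcal/mol, four in five between -2.1 kcal/mol and -1.2 kcal/mol; this step's correction lies inside that range. An estimate for a further step of the class: its electronic barrier with 1.6 kcal/mol taken off, give or take 0.5 kcal/mol; at least four counted steps in five bear that out. For this step the median correction gives 25.2 kcal/mol, the computed barrier 25.3 kcal/mol: a gap of 0.1 kcal/mol, inside the margin.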